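The question is which bonds change between the labelled atoms of `Fc1ccc([C:8]#[N+:9][O-:4])cc1.C[C:1]#[C:6]CO>>C[c:1]1[c:8](-c2ccc(F)cc2)[n:9][o:4][c:6]1CO`, and what barrier the calculation assigns to this step. In the nitrile oxide `Fc1ccc([C:8]#[N+:9][O-:4])cc1`, C8 carries a para-fluorophenyl ring and is triply bonded to N9; N9 bears a formal positive charge and is singly bonded to O4, which bears a formal negative charge and no other group. In the alkyne `C[C:1]#[C:6]CO`, the triple bond joins C1 and C6: C1 bears a methyl group, and C6 bears a hydroxymethyl group. Neither alkyne carbon bears a hydrogen atom. The step drawn here, read from left to right, is a 1,3-dipolar cycloaddition of a nitrile oxide to an alkyne.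

Two bonds form, both between the two molecules. C8-C1 is a new bond that joins the carbon bearing the aryl ring to the carbon bearing the methyl group. O4-C6 is a new bond that joins the negatively charged oxygen to the carbon bearing the hydroxymethyl group. At the saddle point, the reacting atoms form a ring of five atoms. No atom is lost, and the hydroxyl group and the carbon-fluorine bond stand outside the bonds that change.

The product `C[c:1]1[c:8](-c2ccc(F)cc2)[n:9][o:4][c:6]1CO` holds a new ring of five atoms, in which C1 bears the methyl group, C8 the para-fluorophenyl ring and C6 the hydroxymethyl group, while N9 and O4 bear no substituent and no formal charge. Neither C8-N9 nor C1-C6 is drawn there as a triple bond: each is a bond of the ring.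

The geometries come from B3LYP-D3(BJ)/def2-SVP; the barriers, electronic energies in the gas phase, count from the separated molecules. From B3LYP-D3(BJ)/def2-SVP to ωB97M-V/def2-TZVP this step's barrier goes from 8.8 kcal/mol to 13.4 kcal/mol: by +4.6 kcal/mol. In its class, 107 steps computed alike, the same change comes to +4.4 kcal/mol in the median and to between +3.4 kcal/mol and +6.1 kcal/mol in eight of ten: this step lies inside that span. What to allow for on a next step of this class computed alike: 1.7 kcal/mol around the barrier at B3LYP-D3(BJ)/def2-SVP with the class's median added, as in eight of ten or more of these steps. Held against this step: the sum, 13.2 kcal/mol, lies 0.2 kcal/mol from the barrier at ωB97M-V/def2-TZVP, 13.4 kcal/mol: inside the allowance.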